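`CC(C)O[C:5](=[O:3])[CH:9]=[C:7]=[O:2].C[C:4](CC(F)(F)F)=[O:1]>>CC(C)O[C:5]1=[CH:9][C:7](=[O:2])[O:1][C@@:4](C)(CC(F)(F)F)[O:3]1`

`C[C:5](=[O:3])[CH:9]=[C:7]=[O:2].C[C:4](CC(F)(F)F)=[O:1]>>C[C:5]1=[CH:9][C:7](=[O:2])[O:1][C@:4](C)(CC(F)(F)F)[O:3]1`

Taken from left to right as drawn, each of the two reactions is a [4+2] cycloaddition of an alpha-oxoketene with a carbonyl compound to a 1,3-dioxin-4-one.

One group is swapped between the two reactions: the isopropoxy member carries an isopropoxy group on C5, and the methyl member carries a methyl group there. On the left-hand side of each reaction stand two molecules. One is the alpha-oxoketene: C5 bears O3 as a carbonyl oxygen and is joined through C9, a carbon with one hydrogen, to the ketene carbon C7, which bears O2. In the isopropoxy member C5 is an ester carbon, with the group attached through its oxygen; in the methyl member C5 is a ketone carbon. The other molecule, the same in both members, is a ketone whose carbonyl carbon C4 bears O1, a methyl group and a trifluoroethyl group.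

The right-hand side of each reaction is one molecule with a six-membered ring. Its ring atoms, in order, are O3, C4, O1, C7, C9 and C5. Two new bonds link the partners: O3-C4 forms and C7-O1 forms. O3-C5 drops to a single bond, C4-O1 drops to a single bond and C9-C7 drops to a single bond, while C5-C9 rises to a double bond. The changed group sits on C5 on both sides, so it stands directly on an atom whose bonds change. On the right-hand side C5 is a ring atom at one end of the C5-C9 double bond, and it is bonded to O3, an end of the new O3-C4 bond.

A difference of 1.0 kcal/mol or less is too close to call; above that, the lower reaction energy is the more negative or less positive one; only the level changes; the reaction energies stay electronic and in the gas phase; either member's reaction energy is a difference between the separate, relaxed molecules of the two sides: right-hand side less left-hand side; the same structures, those optimised at B3LYP-D3(BJ)/def2-SVP, are used at both levels.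

At B3LYP/def2-SVP, -11.4 kcal/mol is computed as the reaction energy of the isopropoxy member, -24.9 kcal/mol as that of the methyl member: the methyl member is lower in reaction energy by 13.5 kcal/mol.

For the reaction energy at B3LYP-D3(BJ)/def2-SVP the calculation returns -18.9 kcal/mol for the isopropoxy member and -32.1 kcal/mol for the methyl member; the two differ by 13.2 kcal/mol, with the methyl member the lower.

The methyl member's reaction energy less the isopropoxy member's equals the energy of an exchange on paper, in which the methyl member's reaction runs forwards and the isopropoxy member's backwards.

Putting B3LYP-D3(BJ)/def2-SVP in place of B3LYP/def2-SVP shifts the isopropoxy member's reaction energy by -7.5 kcal/mol and the methyl member's by -7.2 kcal/mol; with its sign, the difference is -13.5 kcal/mol before and -13.2 kcal/mol after the change, 0.3 kcal/mol apart.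

In this class, where 828 pairs of 470 reactions are counted, one reaction energy shifts by 5.6 kcal/mol and a pair's difference by 0.5 kcal/mol (median sizes); in eight pairs out of ten the difference changes by 1.1 kcal/mol at most; a lower member can be named at B3LYP/def2-SVP in 572 pairs: at B3LYP-D3(BJ)/def2-SVP the same member is lower in 503, the other in 1, and the call is too close in 68; the pairs counted for the class include this pair.

For one more pair from the class, carry the difference at B3LYP/def2-SVP over unchanged; eight times out of ten the difference at B3LYP-D3(BJ)/def2-SVP lies within 1.1 kcal/mol of that; in 503 of the 572 ranked pairs the lower member stays the same; a difference changes by 0.5 kcal/mol in the median, a reaction energy on its own shifts by 5.6 kcal/mol: at least twice as much; agreement between the two settings is counted; the accuracy of either level is a separate matter.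

Carried over unchanged, this pair's difference would be off by 0.3 kcal/mol, within the 1.1 kcal/mol allowed; the methyl member stays the lower member, at B3LYP/def2-SVP and at B3LYP-D3(BJ)/def2-SVP.

How often such an estimate holds was counted on some computed cases of the class; for further cases it may hold less often.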